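`CC(=O)[C:1]#[N+:3][N-:4]C.C[C:7](c1ccoc1)=[O:5]`

Start with the ring of five atoms in which the bonds change: C1, N3 and N4 from one partner, C7 and O5 from the other. Here is the reaction as drawn: `CC(=O)[C:1]#[N+:3][N-:4]C.C[C:7](c1ccoc1)=[O:5]>>CC(=O)[C:1]1=[N:3][N:4](C)[C@:7](C)(c2ccoc2)[O:5]1`. As drawn, from left to right, this step is a 1,3-dipolar cycloaddition of a nitrile imine to a carbonyl group.

Read the left-hand partner along its chain. C1 carries an acetyl group and is drawn with a triple bond to N3, which bears a formal positive charge; N4 bears a formal negative charge and a methyl group. In the other partner, C7 is the carbonyl carbon, with a methyl group and a furan ring on it, and O5 is its oxygen. What has to happen? Two bonds form: C1-O5 and N4-C7. O5-C7 drops to a single bond. C1-N3 is drawn double in the product, and the formal charges on N3 and N4 are gone from the drawing. The acetyl group stays on C1.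

So what do you want to know? How high is the barrier? Which kind of energy are you quoting when you give it? And from which point do you start counting? Take these in turn.

Before any number, fix the convention: unless the sentence names something else, read every energy as electronic energy at ωB97M-V/def2-TZVP on geometries from B3LYP-D3(BJ)/def2-SVP in the gas phase and every barrier as measured from the separated molecules. Here the saddle point comes with a barrier of 6.5 kcal/mol above the separated molecules, in electronic energy at ωB97M-V/def2-TZVP//B3LYP-D3(BJ)/def2-SVP in the gas phase.

What happens when you leave the bare electronic energy? Zero-point energy is the vibrational energy that a molecule keeps even in its lowest vibrational state. With that term, the calculation has a barrier of 7.4 kcal/mol above the separated molecules, in electronic energy with zero-point energy at ωB97M-V/def2-TZVP//B3LYP-D3(BJ)/def2-SVP in the gas phase. Next comes enthalpy, with a barrier of 6.9 kcal/mol above the separated molecules, in enthalpy at ωB97M-V/def2-TZVP//B3LYP-D3(BJ)/def2-SVP in the gas phase. Now go on to free energy. Here the saddle point stands at a barrier of 21.1 kcal/mol above the separated molecules, in free energy (harmonic, 1 atm) at ωB97M-V/def2-TZVP//B3LYP-D3(BJ)/def2-SVP in the gas phase. And the treatment of the low modes? That version gives a barrier of 21.7 kcal/mol above the separated molecules, in free energy (low modes after Grimme, 1 atm) at ωB97M-V/def2-TZVP//B3LYP-D3(BJ)/def2-SVP in the gas phase. What does the standard state do? The harmonic treatment now gives a barrier of 19.2 kcal/mol above the separated molecules, in free energy (harmonic, 1 M) at ωB97M-V/def2-TZVP//B3LYP-D3(BJ)/def2-SVP in the gas phase. The low-mode treatment gives a barrier of 19.8 kcal/mol above the separated molecules, in free energy (low modes after Grimme, 1 M) at ωB97M-V/def2-TZVP//B3LYP-D3(BJ)/def2-SVP in the gas phase.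

So far every count began at the separated molecules. The two partners also meet in a complex, and that minimum is a starting point of its own. Where does the barrier stand from there? The calculation finds a barrier of 13.4 kcal/mol above the complex of the two partners, in electronic energy at ωB97M-V/def2-TZVP//B3LYP-D3(BJ)/def2-SVP in the gas phase. In free energy, the same saddle point has a barrier of 15.3 kcal/mol above the complex of the two partners, in free energy (low modes after Grimme, 1 M) at ωB97M-V/def2-TZVP//B3LYP-D3(BJ)/def2-SVP in the gas phase. How far apart do the two zeros lie? Counted from the complex of the two partners the barrier in electronic energy at B3LYP-D3(BJ)/def2-SVP in the gas phase is 9.0 kcal/mol higher than counted from the separated molecules. The depth of the complex is no sharp number here: in a double-zeta basis close partners borrow each other's basis functions, and that lowers both the complex and the transition state by a few kcal/mol against the separated molecules.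

Where does the step lead? The ring closure shows a -34.7 kcal/mol reaction energy between the minima at the two ends of the path, in electronic energy at B3LYP-D3(BJ)/def2-SVP in the gas phase. The same step also carries a -42.0 kcal/mol reaction energy between the minima at the two ends of the path, in electronic energy at ωB97M-V/def2-TZVP//B3LYP-D3(BJ)/def2-SVP in the gas phase.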